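The structures as drawn are `C(OC)([C@@H]1[C@@H](c2ncccc2)N([C@@H](c2ccccn2)[C@H](C(=O)OC)C1=O)C[CH:9]=[CH2:3])=O.c1(ccc(cc1)F)[C:1]#[N+:5][O-:6]>>[C@H]1(N(C[C@H:9]2[O:6][N:5]=[C:1]([CH2:3]2)c2ccc(F)cc2)[C@@H]([C@H](C(=O)[C@H]1C(=O)OC)C(OC)=O)c1ncccc1)c1ncccc1`.

This is a cycloaddition of a nitrile oxide to a terminal alkene.

What do the two reactants bring? The substrate is built on a six-membered ring with a ring carbonyl group, two ester groups and two pyridyl groups, and its ring nitrogen bears an allyl group. The alkene of that allyl group joins C9 to the terminal carbon C3. In the fluorophenyl nitrile oxide, C1 bears the fluorophenyl group and is bonded to N5, which bears O6. Between the two sides C3-C1 forms and C9-O6 forms. The new ring of the product holds C9, C3, C1, N5 and O6.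

How high should the barrier be? The forecaster saw the drawings, the bonds that change, the method and the questions, but no number. The forecaster reasoned that the alkene was unactivated. It judged that the nitrogen offered only a weak inductive effect. The forecaster concluded that the step should resemble the addition of an aryl nitrile oxide to a simple monosubstituted alkene. The piperidone ring should lie away from the reacting centres, and its contact with the aryl ring should lower the barrier somewhat.

What should the transition state look like? The forecaster pictured an early transition state, with the carbon-carbon bond ahead of the carbon-oxygen bond. The forecaster reasoned that C3 was accessible and that C1 was the better acceptor site. C9 should be less accessible, and oxygen should bond at a longer distance.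

Now the energies. For these, barriers count from the separate molecules, as gas-phase electronic energy. A neural network potential named OrbMol v2 supplied energies and structures. The potential approximates ωB97M-V/def2-TZVPD. A small network taught on like steps at the potential's target DFT level corrected geometries and energies alike. The computation returns an activation barrier of 8.1 kcal/mol. The blind guess of 9.0 kcal/mol for the barrier was 0.9 kcal/mol too high. For the step as a whole the figure is a -55.5 kcal/mol reaction energy, between the separated, relaxed molecules of both sides. The barrier is that of a single initial conformer.

How far have the bonds changed at the transition state? GFN2-xTB supplied the Wiberg bond orders and the charges. The forming bonds come with a bond order of 0.27 for C3-C1 at the saddle and a bond order of 0.18 for C9-O6. Beside them stand a bond order of 1.69 for C3-C9, a bond order of 2.07 for C1-N5 and a bond order of 1.36 for N5-O6.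

Where does the charge go? The substrate has given up electron density at the saddle point, and the fluorophenyl nitrile oxide has taken up electron density at the transition state.

What remains is the distances. For comparison, the computed structures have C3-C1 of length 1.50 Å at the product end of the path and C9-O6 measuring 1.44 Å in the path's last minimum.

The optimised saddle structure has C3-C1 at 2.14 Å in the transition state. The forecast of 2.25 Å for C3-C1 came out 0.11 Å too long.

The carbon-oxygen contact shows C9-O6 at 2.33 Å in the transition structure. The forecast of 2.38 Å for C9-O6 turned out 0.05 Å too long.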